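Student: How far does the barrier of this cycloaddition differ from one level of theory to another?

Tutor: Begin with the structures. In `CC(=O)[N-:9][N+:2](C)=[CH2:6]` the methylene carbon C6 is double-bonded to N2, which carries a methyl group and a formal positive charge. N2 is bonded to N9, which carries the formal negative charge and an acetyl group. In `COC[CH:5]=[CH2:1]` the terminal methylene C1 is double-bonded to C5, and C5 bears a methoxymethyl group. The product `COC[C@H:5]1[CH2:6][N:2](C)[N:9](C(C)=O)[CH2:1]1` has a five-membered ring made of C5, C6, N2, N9 and C1. To get there, C6-C5 forms and N9-C1 forms. C6-N2 drops to a single bond, and C5-C1 drops to a single bond as well. In the ring the methoxymethyl group stands on C5, next to C6, while the acetyl group stays on N9, next to C1. The saddle point located for this step is the exo one.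

A barrier always belongs to a level. The convention for what comes now: barriers are counted from the separated molecules; unless something else is named they are given in electronic energy, in the gas phase, at B3LYP-D3(BJ)/def2-SVP. The saddle point and the minima on both sides were optimised at that level, and each of the other levels is a single point on those structures.

What does leaving the geometry's own level do to the barrier? Take the other levels one after another. With the basis set kept, in electronic energy in the gas phase, the change from B3LYP-D3(BJ)/def2-SVP to PBE0-D3(BJ)/def2-SVP//B3LYP-D3(BJ)/def2-SVP moves the barrier, counted from the separated molecules, by 0.7 kcal/mol, which counts as about the same. With the triple-zeta basis set, in electronic energy in the gas phase, the change from B3LYP-D3(BJ)/def2-SVP to PBE0-D3(BJ)/def2-TZVP//B3LYP-D3(BJ)/def2-SVP raises the barrier, counted from the separated molecules, by 2.0 kcal/mol. For the remaining level, in electronic energy in the gas phase, the change from B3LYP-D3(BJ)/def2-SVP to ωB97X-D/6-311+G(d,p)//B3LYP-D3(BJ)/def2-SVP raises the barrier, counted from the separated molecules, by 4.0 kcal/mol.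

How high, then, is the barrier at each level? For this exo saddle point, the barrier in electronic energy above the separated molecules in the gas phase, always with the saddle point and the minima on both sides as optimised at B3LYP-D3(BJ)/def2-SVP, comes to 6.3 kcal/mol at B3LYP-D3(BJ)/def2-SVP, 5.6 kcal/mol at PBE0-D3(BJ)/def2-SVP, 8.3 kcal/mol at PBE0-D3(BJ)/def2-TZVP and 10.3 kcal/mol at ωB97X-D/6-311+G(d,p).

And what of the energy between the two sides of the step? The geometry's own level yields a reaction energy in electronic energy between the separate, relaxed molecules of the two sides at B3LYP-D3(BJ)/def2-SVP in the gas phase that comes to -49.8 kcal/mol. Next in the same order stands a reaction energy in electronic energy between the separate, relaxed molecules of the two sides at PBE0-D3(BJ)/def2-SVP//B3LYP-D3(BJ)/def2-SVP in the gas phase that comes to -58.8 kcal/mol. Then comes a reaction energy in electronic energy between the separate, relaxed molecules of the two sides at PBE0-D3(BJ)/def2-TZVP//B3LYP-D3(BJ)/def2-SVP in the gas phase that comes to -51.2 kcal/mol. The series closes with a reaction energy in electronic energy between the separate, relaxed molecules of the two sides at ωB97X-D/6-311+G(d,p)//B3LYP-D3(BJ)/def2-SVP in the gas phase that comes to -51.9 kcal/mol.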